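`C/[C:8](=[CH:6]/[C:1](C(F)(F)F)=[O:9])[O:5][C:2](=O)c1cccc([N+](=O)[O-])c1>>C[C:8](/[CH:6]=[C:1](/C(F)(F)F)[O:9][C:2](=O)c1cccc([N+](=O)[O-])c1)=[O:5]`

`C/[C:8](=[CH:6]/[C:1](C(F)(F)F)=[O:9])[O:5][C:2](=O)c1ccccc1F>>C[C:8](/[CH:6]=[C:1](/C(F)(F)F)[O:9][C:2](=O)c1ccccc1F)=[O:5]`

The two reactions drawn here belong to one class: read from left to right, each is a 1,5-shift of an acyl group between the two oxygens of an enol ester of a 1,3-dicarbonyl compound.

The 3-nitrophenyl member and the 2-fluorophenyl member share the same reacting frame. In each reactant, C8 carries a methyl group and is double-bonded to C6, which bears one hydrogen and is joined to C1. C1 carries a trifluoromethyl group and is a ketone carbon, with O9 as its oxygen. O5 links C8 to C2, the carbonyl carbon of an ester.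

In both reactions O9-C2 forms and O5-C2 breaks. C1-C6 rises to a double bond, and C8-O5 rises to a double bond. O9-C1 drops to a single bond, and C6-C8 drops to a single bond.

The one change lies on the benzene ring bonded directly to C2, the atom that gains one bond to oxygen and loses another. The 3-nitrophenyl member has a nitro group on this ring, with one ring carbon between the carbon bearing it and the carbon bonded to C2. The 2-fluorophenyl member has a fluorine atom on the ring carbon next to the one bonded to C2. Each substituent therefore stands on the ring, off the reacting atoms.

Each product is again an enol ester: O9 links C1 to C2, C1 is double-bonded to C6, and C8 is now the carbon of a methyl ketone, with O5 as its oxygen.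

Electronic energy and the level B3LYP-D3(BJ)/def2-SVP apply to every barrier here; one set of geometries, from the gas phase, serves both media; the zero of both barriers is the reactant at its lowest located minimum; two barriers that lie 1.0 kcal/mol or less apart count as too close to call.

In the gas phase the barrier is 15.7 kcal/mol for the 3-nitrophenyl member and 13.8 kcal/mol for the 2-fluorophenyl member; the 2-fluorophenyl member's is the lower by 1.9 kcal/mol.

For the 3-nitrophenyl member the barrier in a conductor-like polarizable continuum model of toluene is 16.1 kcal/mol, for the 2-fluorophenyl member it is 14.3 kcal/mol, a gap of 1.8 kcal/mol with the 2-fluorophenyl member as the lower.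

Set against the gas phase, the conductor-like model of toluene moves the 3-nitrophenyl member's barrier by +0.4 kcal/mol and the 2-fluorophenyl member's by +0.5 kcal/mol; the 2-fluorophenyl member's barrier less the 3-nitrophenyl member's makes a gap of -1.9 kcal/mol before the change and of -1.8 kcal/mol after, a move of 0.1 kcal/mol.

For the 311 pairs counted in this class, which 235 reactions make up, by size, the median move is 0.3 kcal/mol for a barrier and 0.2 kcal/mol for a gap, and eight gaps of ten move by 0.5 kcal/mol or less; of the 175 pairs whose gap is called in the gas phase, the order in the conductor-like model of toluene is the same in 158, the reverse in none and too close to call in 17; this pair is among those counted.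

Where a further pair of the class comes in, what the gap is in the gas phase serves as the estimate in the conductor-like model of toluene, and eight of ten stay within 0.5 kcal/mol of that; against a gap's 0.2 kcal/mol, a barrier's own median move is 0.3 kcal/mol: more, but not twice as much; these numbers are on the change of medium alone, not on how true the continuum model is.

With 0.1 kcal/mol, the move of this pair's gap lies within the allowance of 0.5 kcal/mol; and the order stands: the lower barrier is the 2-fluorophenyl member's in the gas phase and in the conductor-like model of toluene.

How often such an estimate holds was counted on some computed cases of the class; for further cases it may hold less often.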